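Bonds to make and break in `C/[CH:5]=[CH:1]/[CH:8]=[CH:2]\[C:6](c1cccnc1)=[C:7]=O>>C[C@@H:5]1[CH:1]=[CH:8][CH:2]=[C:6](c2cccnc2)[C:7]1=O`: one new bond, C7-C5, and no bond breaks outright. The reactant is an open chain ending in a ketene. C7 is the ketene's central carbon, double-bonded to oxygen and to C6. C6 carries a pyridine ring, attached at the position meta to the ring nitrogen, and is singly bonded to C2. C2 and C8 share a double bond, C8 is singly bonded to C1, and C1 and C5 share a second double bond. C5, at the end of the chain, carries a methyl group and one hydrogen.

In the ring closure, C7-C5 forms between the ketene carbon and the methyl-bearing end of the chain. Around the chain, C1-C5 drops to a single bond, C1-C8 rises to a double bond, C2-C8 drops to a single bond, C2-C6 rises to a double bond, and C6-C7 drops to a single bond. The product has a new six-membered carbon ring. C7 is now a ring ketone carbon, and C5 is a saturated stereocentre bearing the methyl group and a hydrogen.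

33 reactions that we have computed ourselves make up a card (the numbers of one class's reactions, counted together) of this reaction's class: each is, as drawn, a six-electron ring closure of a dienylketene to a cyclohexa-2,4-dienone; they all start from a dienylketene with an (E) methyl group on the diene's end carbon and a group on the ketene's outer carbon. Measured from the minimum at the reactant end of the path, every barrier here is an electronic energy at ωB97M-V/def2-TZVP//B3LYP-D3(BJ)/def2-SVP in the gas phase. With 8.9 kcal/mol as their median, eight of ten of the card's barriers fall between 4.7 kcal/mol and 10.9 kcal/mol. The card's test on itself: each member is left out in turn and given the median of the others; the mean absolute error is 1.6 kcal/mol, and 67% of the estimates lie within two kcal/mol. The other members' median gives this reaction 8.9 kcal/mol. 9.2 kcal/mol is the barrier from this reaction's own calculation. Against the card's middle eight tenths this barrier lies inside the span. The estimate stands 0.3 kcal/mol too low, which is smaller than the 1.6 kcal/mol that the card errs by on the mean. At the saddle point, eight of ten of the card's reactions show C7-C5 at 2.16 Å to 2.32 Å; estimate 2.23 Å, calculation 2.25 Å.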